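`C[C:8](=[O:5])[C@@H:3](c1ccncc1)[SiH3:1]>>C/[C:8]([O:5][SiH3:1])=[CH:3]\c1ccncc1`

`CC(C)(C)[C@@H:3]([C:8](C)=[O:5])[SiH3:1]>>CC(C)(C)/[CH:3]=[C:8](\C)[O:5][SiH3:1]`

One class holds both reactions shown: taken from left to right as drawn, either one is a 1,3-shift of a silyl group from carbon to oxygen.

The two reactions differ in one group, the substituent on C3: a 4-pyridyl ring in the 4-pyridyl member, a tert-butyl group in the tert-butyl member. On the left-hand side of each reaction stands a methyl ketone, with C8 double-bonded to O5 and joined to C3, and with C3 bearing the silyl group through Si1 as well as the varied group. On the right-hand side stands a silyl enol ether, with the silyl group carried by O5. Read from left to right, Si1-O5 forms and Si1-C3 breaks. C3-C8 rises to a double bond, and C8-O5 drops to a single bond. The varied group is bonded directly to C3 on both sides, and C3 is an atom whose bonds change. In the 4-pyridyl member the attachment runs through the ring carbon opposite the ring nitrogen, and that nitrogen stands further off from the atoms whose bonds change. In the tert-butyl member the attachment runs through a quaternary carbon bearing three methyl groups.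

The structures of reactants and products were optimised once, at B3LYP-D3(BJ)/def2-SVP, and their harmonic frequencies come from that level too; one definition serves both members: right-hand side less left-hand side, taken between the reactant and the product, each at its lowest located minimum; neither the level nor the medium changes: each number is a reaction energy at B3LYP-D3(BJ)/def2-SVP in the gas phase; a difference of 1.0 kcal/mol or less is too close to call; above that, the lower reaction energy is the more negative or less positive one; the conditions behind a free energy are an ideal gas at 1 atm for each molecule, and 298.15 K.

For the reaction energy in electronic energy the calculation returns -8.5 kcal/mol for the 4-pyridyl member and -4.4 kcal/mol for the tert-butyl member, so that the 4-pyridyl member lies 4.1 kcal/mol lower.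

The 4-pyridyl member has a reaction energy of -7.4 kcal/mol in free energy, the tert-butyl member one of -4.4 kcal/mol, so that the 4-pyridyl member lies 3.0 kcal/mol lower.

Subtracting the 4-pyridyl member's reaction energy from the tert-butyl member's gives the energy of a formal exchange: the tert-butyl member's reaction forwards, the 4-pyridyl member's backwards.

The 4-pyridyl member's reaction energy shifts by +1.1 kcal/mol between electronic energy and free energy; the tert-butyl member's shifts by 0.0 kcal/mol; that takes the difference from +4.1 kcal/mol to +3.0 kcal/mol: a change of 1.1 kcal/mol.

Within the class (196 counted pairs from 185 reactions), the median sizes are 0.5 kcal/mol for the shift of a reaction energy and 0.6 kcal/mol for the change of a difference; in eight pairs out of ten the change stays at 1.2 kcal/mol or less; 145 pairs can be ranked in electronic energy, and in free energy the ranking is unchanged in 136, reversed in none and lost, as too close, in 9; this pair is part of that count.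

Given a further pair from this class, estimate the difference in free energy by the one in electronic energy; eight times out of ten the two lie within 1.2 kcal/mol; the ranking is kept in 136 of 145 ranked pairs; for a single reaction energy the median shift, 0.5 kcal/mol, is not above the 0.6 kcal/mol by which a difference changes; what is measured is the change of the kind of energy, not the error of the harmonic treatment.

The rule, applied to this pair, misses by 1.1 kcal/mol, within the 1.2 kcal/mol allowed; and the 4-pyridyl member keeps the lower reaction energy from electronic energy to free energy.

How often such an estimate holds was counted on some computed cases of the class; for further cases it may hold less often.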